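A first glance goes to the azide arm of `CCCc1cc(C)[n:6][c:5]([N:2]=[N+:8]=[N-:7])c1>>CCCc1cc(C)[n:6]2[c:5](c1)[n:2][n:8][n:7]2`. That arm stands on C5, next to the ring nitrogen N6. The forecaster pictured N7, the terminal nitrogen of the arm, swinging onto N6.

The step drawn here, read from left to right, is an azide-tetrazole ring closure.

The arm runs from C5 through N2 and N8 out to N7, and in the drawing N8 bears the formal plus charge and N7 the formal minus charge. The six-membered ring carries a methyl group on the other carbon next to N6, and a propyl group stands across the ring from N6. In the reactant, N6 has two ring neighbours, C5 and the carbon with the methyl group. In the product it has N7 as a third. The new ring runs through N6, C5, N2, N8 and N7, and the product shows neither formal charge. The one new bond in the drawing is N6-N7.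

The forecaster reasoned that the two alkyl groups would raise the electron density on N6 and make it a better nucleophile toward N7. The forecaster expected this to trim the barrier slightly. The forecaster judged that the methyl group would hinder the incoming arm only mildly. The forecaster reasoned that the azide would have to turn toward N6 and lose its linearity, and that this cost would be folded into the barrier. The forecaster assumed that this closure would run at or a little above room temperature, and it inferred the height of the barrier from that pace.

The forecaster reasoned that N6-N7 at the saddle point should lie roughly midway between its nonbonded separation and its final length. The ring should still be fairly open at that point. The forecaster concluded that the transition state would be central.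

Three items now stand open: the height of the barrier, the length of the forming bond and the look of the transition state. The calculation locates a saddle point with a single imaginary frequency of 263i cm-1, and the path runs in one stage.

Unless something else is named, barriers are counted from the minimum at the reactant end of the path and given in free energy (harmonic, 1 atm), in the gas phase, at ωB97M-V/def2-TZVP//B3LYP-D3(BJ)/def2-SVP. The climb to that saddle point comes out as a barrier of 19.9 kcal/mol above the minimum at the reactant end of the path, in free energy (harmonic, 1 atm) at ωB97M-V/def2-TZVP//B3LYP-D3(BJ)/def2-SVP in the gas phase. The blind forecast of 22.0 kcal/mol for the barrier in free energy (harmonic, 1 atm) above the minimum at the reactant end of the path at ωB97M-V/def2-TZVP//B3LYP-D3(BJ)/def2-SVP in the gas phase turned out 2.1 kcal/mol too high. Across the whole step, the calculation gives a reaction energy that comes to -3.0 kcal/mol between the minima at the two ends of the path, in free energy (harmonic, 1 atm) at ωB97M-V/def2-TZVP//B3LYP-D3(BJ)/def2-SVP in the gas phase.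

The geometry of the closing bond comes next. The optimised saddle point has N6-N7 at 2.00 Å at the transition state. The forecast of 2.00 Å for N6-N7 turned out exactly right, which counts as a hit. The ring-closed structure has N6-N7 at 1.36 Å at the product end of the path.

How far have the bonds come at the saddle point? Charges are IAO charges and bond orders are Wiberg bond orders in the IAO basis, at B3LYP-D3(BJ)/def2-SVP. The optimised structure carries a bond order of 0.43 for N6-N7 at the transition state, alongside a bond order of 1.16 for C5-N2 and a bond order of 2.09 for N8-N7. N6-N7 stands at 35% of its change in bond order. The blind forecast that the transition state would be central does not hold: the transition state is early.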